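`C[S:1][O:7][C@H:2](C)[C:6]#[C:9]c1ccc(C(F)(F)F)cc1`

The bonds to be made and broken are C9-S1, which forms, and C2-O7, which breaks, in the reaction `C[S:1][O:7][C@H:2](C)[C:6]#[C:9]c1ccc(C(F)(F)F)cc1>>C[S@@:1](=[O:7])[C:9](c1ccc(C(F)(F)F)cc1)=[C:6]=[CH:2]C`.

As drawn, from left to right, this step is a [2,3]-sigmatropic rearrangement of a propargylic sulfenate to an allenyl sulfoxide.

What does the reactant hold at its reacting atoms? S1 bears a methyl group and is singly bonded to O7. O7 is bonded to C2, a stereocentre drawn with a set configuration, and C2 also bears a hydrogen and a methyl group. C2 is joined to C6, and C6 is triply bonded to C9. C9 bears a phenyl ring with a trifluoromethyl group in the para position.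

Which atoms make up the path between the two structures? S1 has to reach C9, the alkyne carbon on the far side from C2, while O7 stays on S1. At the saddle point the reacting atoms S1, O7, C2, C6 and C9 form a ring of five atoms.

What is new in the product? O7-S1 rises to a double bond and C6-C2 rises to a double bond, while C9-C6, a triple bond in the reactant, is a double bond here. C2, C6 and C9 now make up an allene: C2 bears the hydrogen and the methyl group, and C9 bears the aryl ring and S1. S1 is a stereocentre drawn with a set configuration, and it bears the methyl group, O7 and C9.

Both barriers are electronic energies in the gas phase, counted from the reactant at its lowest located minimum, on geometries from B3LYP-D3(BJ)/def2-SVP. Between B3LYP/def2-SVP and B3LYP-D3(BJ)/def2-SVP this step's barrier moves by -2.8 kcal/mol: from 22.7 kcal/mol to 19.9 kcal/mol. In its class 138 steps are computed alike, median move -2.6 kcal/mol; eight of ten of those steps lie between -3.9 kcal/mol and -0.5 kcal/mol: this step lies inside that span. The barrier at B3LYP-D3(BJ)/def2-SVP of a next step computed alike is estimated by its barrier at B3LYP/def2-SVP with the class's median added, give or take 2.1 kcal/mol: in the class itself that held for eight of ten or more of the steps. By themselves this step's two barriers differ by 2.8 kcal/mol; adding the median gives 20.1 kcal/mol and leaves 0.2 kcal/mol: within the allowance. This step is one of the 138 steps counted.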